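Which bonds have to be made and broken in `CC(C)(C)C=[C:1]=[O:8].O=[C:4]=[CH:6]Br>>CC(C)(C)/C=[C:1]1\[O:8][C:4](=O)[C@@H:6]1Br`? C6-C1 forms and C4-O8 forms. No bond breaks outright, but C6-C4 drops to a single bond and C1-O8 drops to a single bond.

What are you looking at on the left? Two ketenes. In `CC(C)(C)C=[C:1]=[O:8]` the chain runs from the carbon bearing the tert-butyl group and one hydrogen through C1 to O8, with double bonds all the way. In `O=[C:4]=[CH:6]Br` the chain runs from C6, which bears the bromine and one hydrogen, through C4 to an oxygen that has no label, again with double bonds all the way. So C1 and C4 are each drawn with two double bonds and no hydrogen.

How do the two molecules join? Walk round the atoms. C6 attaches to C1, O8 attaches to C4, and the chain of labelled atoms closes on itself. The product `CC(C)(C)/C=C1\OC(=O)[C@@H]1Br` is drawn with a four-membered ring of three carbons and one oxygen.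

What does each atom keep? C1 keeps its double bond to the carbon bearing the tert-butyl group, and that double bond now stands outside the ring. C4 keeps its double bond to the unlabelled oxygen, so C4 is a carbonyl carbon joined to O8 and C6. O8 starts as a terminal oxygen and ends as the ring oxygen between C1 and C4. C6 ends with four single bonds, to hydrogen, bromine, C1 and C4, and it is a stereocentre as drawn.

Notice the contrast between the two ketenes: the tert-butyl ketene gives up a bond of its carbon-oxygen double bond, and the bromine-bearing ketene gives up a bond of its carbon-carbon double bond. Is anything lost? No atom leaves: the product holds every atom of both molecules.

Each number in a solvent rests on single points at the gas-phase geometries, in electronic energy at B3LYP-D3(BJ)/def2-SVP, and is set against the gas phase; the barrier is counted from the complex of the two partners; up to 0.5 kcal/mol counts as about the same. For this step the calculation finds a barrier of 22.8 kcal/mol in the gas phase. In acetonitrile the conductor-like model lowers the barrier by 2.8 kcal/mol and SMD lowers it by 2.8 kcal/mol. In toluene the conductor-like model lowers the barrier by 1.5 kcal/mol and SMD lowers it by 1.5 kcal/mol. Acetonitrile leaves the barrier 1.3 kcal/mol below where toluene leaves it, both in the conductor-like model. Charges are IAO charges. The labelled atoms are C1 and C4, the central carbons of the two ketenes, C6, the carbon bearing the bromine, and O8, the oxygen of the tert-butyl ketene; at them C6-C1 forms, C4-O8 forms, C6-C4 drops to a single bond and C1-O8 drops to a single bond. Signs aside, the labelled atoms bear about as much charge at the transition state as at the reactant end of the path. In every 100 steps computed alike whose labelled atoms bear about as much charge, signs aside, at the transition state, acetonitrile in the conductor-like model lowers the barrier in 51, raises it in 16 and leaves it about the same in 33: this step belongs to the 51 with the lower barrier; in SMD acetonitrile lowers this step's barrier.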